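`CC(=O)Oc1cccc([C:4]#[N+:3][S-:8])c1.Cl[C:1]#[CH:6]>>CC(=O)Oc1cccc(-[c:4]2[n:3][s:8][cH:6][c:1]2Cl)c1`

`CC(=O)Oc1cccc([C:4]#[N+:3][S-:8])c1.Br[C:1]#[CH:6]>>CC(=O)Oc1cccc(-[c:4]2[n:3][s:8][cH:6][c:1]2Br)c1`

One class holds both reactions shown: taken from left to right as drawn, either one is a 1,3-dipolar cycloaddition of a nitrile sulfide to an alkyne.

The single change between the two: chlorine in the chloro member, bromine in the bromo member. Both reactions read alike from here on, so I write "halogen" for that one atom. Left-hand side, two separate molecules. One is the nitrile sulfide, an aryl ring with an acetate ester oxygen on it and the chain C4, N3, S8 meta to that oxygen. The other is the terminal alkyne, C1 triple-bonded to C6, with the hydrogen on C6. Formal charges on the left: plus on N3, minus on S8. Right-hand side, one molecule with no formal charges, holding a new five-membered ring with nitrogen and sulfur side by side. Going round that ring: C4, N3, S8, C6, C1. C4-C1 forms and S8-C6 forms, and these new bonds close the ring. The triple bonds drawn on the left are gone: C4-N3 and C1-C6 stand on the right as ring bonds. On the left the halogen stands directly on C1, an atom whose bonds change. On the right it stands on C1 again, a ring atom between C4 and C6, at one end of the new C4-C1 bond and one atom away from the new S8-C6 bond.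

Which member has the lower, that is the more negative, reaction energy is said only for differences above 1.0 kcal/mol; at neither level is a structure relaxed again: reactants and products stand as optimised at B3LYP-D3(BJ)/def2-SVP; for both members the reaction energy is taken between the separate, relaxed molecules of the two sides, right-hand side less left-hand side; neither the kind of energy nor the medium changes: each number is an electronic reaction energy in the gas phase.

The chloro member's reaction energy at B3LYP/def2-SVP amounts to -75.7 kcal/mol, the bromo member's to -74.5 kcal/mol: a difference of 1.2 kcal/mol, and the chloro member lies lower.

The reaction energies at B3LYP-D3(BJ)/def2-SVP are -84.2 kcal/mol (the chloro member) and -83.3 kcal/mol (the bromo member); neither is named as the lower, since 0.9 kcal/mol is too close to call.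

The difference, the bromo member's reaction energy less the chloro member's, is what a formal exchange would cost or give: the bromo member's reaction forwards together with the chloro member's backwards.

The chloro member's reaction energy shifts by -8.5 kcal/mol between B3LYP/def2-SVP and B3LYP-D3(BJ)/def2-SVP; the bromo member's shifts by -8.8 kcal/mol; with its sign, the difference is +1.2 kcal/mol before and +0.9 kcal/mol after the change, 0.3 kcal/mol apart.

Within the class (363 counted pairs from 281 reactions), a reaction energy shifts by 8.2 kcal/mol in the median, a difference by 0.3 kcal/mol (sizes only); eight in ten differences change by 0.9 kcal/mol at most; ranking is possible at B3LYP/def2-SVP for 216 pairs: at B3LYP-D3(BJ)/def2-SVP the ranking comes out the same in 176, opposite in none, too close to call in 40; this pair is part of that count.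

Given a further pair from this class, the difference at B3LYP/def2-SVP serves as the estimate at B3LYP-D3(BJ)/def2-SVP, to within 0.9 kcal/mol eight times out of ten; the ranking is kept in 176 of 216 ranked pairs; one reaction energy alone shifts by 8.2 kcal/mol in the median, at least double the 0.3 kcal/mol of a difference; the 0.9 kcal/mol reflects how the differences scatter, not how accurate either level is.

Carried over unchanged, this pair's difference would be off by 0.3 kcal/mol, within the 0.9 kcal/mol allowed; the ranking that can be given at B3LYP/def2-SVP, with the chloro member lower, is too close to call at B3LYP-D3(BJ)/def2-SVP.

How often such an estimate holds was counted on some computed cases of the class; for further cases it may hold less often.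

On the same geometries the more reliable ωB97M-V/def2-TZVP gives reaction energies of -91.1 kcal/mol for the chloro member and -91.4 kcal/mol for the bromo member.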